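In `[NH2+]=[C-:1][N:2]=[C:7]=O` the carbon C1 carries a formal negative charge and stands between an iminium-type nitrogen with two hydrogens and the nitrogen N2. N2 is in turn doubly bonded to C7, the central carbon of a cumulated unit that ends in oxygen. The partner `C=[CH2:3]` offers a vinylic carbon, C3, and one of its hydrogens, H3. The product `C=[CH:3][C:7](=O)/[N:2]=[CH:1]/N` shows what has to happen. C7-C3 forms, and the vinyl group thereby becomes attached to what is then a carbonyl carbon. C3-H3 breaks and C1-H3 forms, so the hydrogen passes from the alkene to C1. As drawn, C1-N2 rises to a double bond, and C7-N2 and the bond between C1 and the iminium-type nitrogen each drop to a single bond, while the carbon-carbon double bond of the alkene is kept. At the saddle point the reacting atoms C1, N2, C7, C3 and H3 form a ring of five atoms. How high is the barrier of this step at the level at which the geometries were optimised? Which values do the other levels give on those same geometries? For the energies, the level is B3LYP-D3(BJ)/def2-SVP in the gas phase and the energies are given in electronic energy, unless something else is named; a barrier is counted from the separated molecules. The computed result for the step is a barrier in electronic energy above the separated molecules at B3LYP-D3(BJ)/def2-SVP in the gas phase that comes to 16.1 kcal/mol. A single-point evaluation then yields a barrier in electronic energy above the separated molecules at M06-2X/def2-TZVP//B3LYP-D3(BJ)/def2-SVP in the gas phase that comes to 24.0 kcal/mol. Set against the geometry's own level, in electronic energy in the gas phase, the change from B3LYP-D3(BJ)/def2-SVP to M06-2X/def2-TZVP//B3LYP-D3(BJ)/def2-SVP raises the barrier, counted from the separated molecules, by 7.9 kcal/mol. The remaining level returns a barrier in electronic energy above the separated molecules at ωB97M-V/def2-TZVP//B3LYP-D3(BJ)/def2-SVP in the gas phase that comes to 24.2 kcal/mol. For this last level, in electronic energy in the gas phase, the change from B3LYP-D3(BJ)/def2-SVP to ωB97M-V/def2-TZVP//B3LYP-D3(BJ)/def2-SVP raises the barrier, counted from the separated molecules, by 8.1 kcal/mol.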